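Start with what the drawing settles, in the trifluoromethyl member: `FC(F)(F)[C:2]([CH:7]=[CH2:8])=[CH2:3].c1coc(C[CH:9]=[O:6])c1>>FC(F)(F)[C:2]1=[CH:7][CH2:8][C@H:9](Cc2ccco2)[O:6][CH2:3]1`. Two bonds form, C8-C9 and C3-O6, and a ring of six atoms closes. As drawn, C2-C3 drops to a single bond, C8-C7 drops to a single bond, C9-O6 drops to a single bond, and C7-C2 rises to a double bond. The trifluoromethyl group sits on C2. C2 forms no new bond, and it stands next to C3, the atom that takes up O6. The bromo member starts from `[CH2:8]=[CH:7][C:2](=[CH2:3])Br`, with a bromine atom on that C2, and the aldehyde `O=CCc1ccco1` serves both members.

What does a group in that position do to the barrier? Nothing in the drawing says. The forecaster reasoned that an uncatalysed aldehyde would demand a diene with its occupied orbital kept high. It reasoned that the trifluoromethyl group would lower that orbital and pull density away from C3. Bromine was expected to withdraw less at the pi level and to give some density back through its lone pairs. The forecaster concluded that the bromo member would have the lower barrier, and it guessed a definite size for the gap.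

Now the barriers themselves. Unless something else is named, barriers are counted from the separated molecules and given in electronic energy, in the gas phase, at ωB97M-V/def2-TZVP//B3LYP-D3(BJ)/def2-SVP. The blind forecast that the bromo member would have the lower barrier does not hold: the barrier in electronic energy above the separated molecules at ωB97M-V/def2-TZVP//B3LYP-D3(BJ)/def2-SVP in the gas phase for the bromo member, 23.6 kcal/mol, is higher than that for the trifluoromethyl member, 20.7 kcal/mol.

How wide is the gap between the two members? The barrier in electronic energy above the separated molecules at ωB97M-V/def2-TZVP//B3LYP-D3(BJ)/def2-SVP in the gas phase of the trifluoromethyl member lies 2.9 kcal/mol below that of the bromo member. The blind forecast of 2.5 kcal/mol for the gap by which the bromo member would lie below the other, both barriers taken in electronic energy above the separated molecules at ωB97M-V/def2-TZVP//B3LYP-D3(BJ)/def2-SVP in the gas phase, came out 5.4 kcal/mol too large.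

What do the two transition states look like? The trifluoromethyl member shows lengths of 2.06 Å for C8-C9 and 1.97 Å for C3-O6 at the transition state of the trifluoromethyl member. The bromo member shows lengths of 2.04 Å for C8-C9 and 2.01 Å for C3-O6 at the transition state of the bromo member. The group on C2 stands next to C3. The bond to ask about is then C3-O6, side by side in the two members: C3-O6 at the transition state of the bromo member, 2.01 Å, is longer than that bond at the transition state of the trifluoromethyl member, 1.97 Å.

And the other forming bond, C8-C9, and the charges on the reacting atoms? Bond orders are Wiberg bond orders in the IAO basis and charges are IAO charges, at B3LYP-D3(BJ)/def2-SVP. The two members are about the same in the C8-C9 distance, the charge on C8, the charge on C3, the charge on C9 and the charge on O6, all at the transition state. Where does the saddle point stand on the path? The transition state is central in both members.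

Where does the step end? The reaction energy in electronic energy between the separate, relaxed molecules of the two sides at ωB97M-V/def2-TZVP//B3LYP-D3(BJ)/def2-SVP in the gas phase for the trifluoromethyl member, -32.1 kcal/mol, is lower than that for the bromo member, -30.7 kcal/mol.

One question remains: what do the two barriers come to at the level used for the geometries? The barrier in electronic energy above the separated molecules at B3LYP-D3(BJ)/def2-SVP in the gas phase for the trifluoromethyl member, 15.1 kcal/mol, is lower than that for the bromo member, 18.5 kcal/mol.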